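The forecaster's first thought on seeing `C[C@H:7]1[CH:9]=[C:4](c2ccc(Br)cc2)[CH2:1][C:8](=O)[O:5]1>>C/[CH:7]=[CH:9]\[C:4](c1ccc(Br)cc1)=[CH2:1].O=[C:8]=[O:5]` was that the ring would come apart into a diene and carbon dioxide in one move.

The step drawn here, read from left to right, is a retro-hetero-Diels-Alder loss of carbon dioxide from a 3,6-dihydro-2-pyranone to a diene.

What does the drawing show? The ring has six atoms, five carbons and one oxygen. Going round from O5, C8 carries the carbonyl oxygen, C1 is a methylene carbon, C4 bears the bromophenyl group and is double-bonded to C9, and C7 carries the methyl group and is joined to O5. C1-C8 and C7-O5 break. C1-C4 and C9-C7 each rise to a double bond, and O5-C8 rises to a double bond in the carbon dioxide. C4-C9 drops to a single bond.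

How high should the barrier be? The forecaster reasoned that the step would be the reverse of an addition of carbon dioxide to a diene. It thought carbon dioxide a very poor partner in such additions. It concluded that the ring would lie in a well and that the climb out would be steep.

Which of the two breaking bonds should go further? The forecaster reasoned that the two cleavages would be unequal. It argued that stretching C7-O5 would build positive charge on C7, and that this charge would spread over C9 and C4. The bromophenyl group on C4 should then give a cation that is both benzylic and allylic, and the methyl group on C7 should help too. The departing oxygen of the ester group should take up the negative charge comfortably. The forecaster expected C7-O5 to be stretched further than C1-C8 at the transition state. It pictured the carbonyl carbon staying attached to C1 until the oxygen had largely left.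

Where on the path should the transition state sit? The forecaster judged the electronic energy of the whole step to be close to even, perhaps slightly uphill. It pictured the conjugation of the diene as only partly developed at the transition state. It concluded that the transition state would be neither very early nor very late, and that it would be central.

So how high is the climb in the calculation? Here what follows is electronic energy at ωB97M-V/def2-TZVP on geometries from B3LYP-D3(BJ)/def2-SVP in the gas phase wherever nothing else is named, with each barrier counted from the minimum at the reactant end of the path. The climb comes out as a barrier in electronic energy above the minimum at the reactant end of the path at ωB97M-V/def2-TZVP//B3LYP-D3(BJ)/def2-SVP in the gas phase that comes to 48.8 kcal/mol.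

The blind forecast of 36.0 kcal/mol for the barrier in electronic energy above the minimum at the reactant end of the path at ωB97M-V/def2-TZVP//B3LYP-D3(BJ)/def2-SVP in the gas phase was 12.8 kcal/mol too low.

For the step as a whole, the calculation arrives at a reaction energy in electronic energy between the minima at the two ends of the path at ωB97M-V/def2-TZVP//B3LYP-D3(BJ)/def2-SVP in the gas phase that comes to 1.6 kcal/mol.

Next, the geometry of the saddle point, which carries a single imaginary frequency of 483i cm-1. C1-C8 makes up 54% of the stretching of the two breaking bonds in the imaginary mode, and C7-O5 makes up 46% of the stretching of the two breaking bonds in the imaginary mode.

The carbon-carbon bond comes first. The path opens with C1-C8 measuring 1.52 Å at the reactant end of the path and comes to C1-C8 measuring 1.75 Å at the transition state.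

The forecast of 2.02 Å for C1-C8 was 0.27 Å too long.

On the carbon-oxygen side, the ring starts with C7-O5 measuring 1.44 Å at the reactant end of the path and reaches C7-O5 measuring 2.27 Å at the transition state.

The forecast of 2.20 Å for C7-O5 was 0.07 Å too short, which counts as a hit.

What remains is how far the bonding has moved, and for that bond orders are Wiberg bond orders in the IAO basis and charges are IAO charges, at B3LYP-D3(BJ)/def2-SVP. The two breaking bonds stand at a bond order of 0.64 for C1-C8 at the transition state and a bond order of 0.22 for C7-O5. The diene part of the molecule shows a bond order of 1.24 for C1-C4, a bond order of 1.38 for C4-C9 and a bond order of 1.48 for C9-C7. The departing carbon dioxide shows a bond order of 1.52 for O5-C8.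

C1-C8 has covered 34% of the way to its product bond order, and C7-O5 has covered 76% of the way to its product bond order. The two breaking bonds have made 55% of their change in bond order on average, and the optimised structure has a synchronicity of 0.62 at the transition state. The path has a single stage.

The blind forecast that the transition state would be central holds: the transition state is central.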